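`CC(C)(C)O[C:5]1=[CH:2][C:3](=O)[C@@H:8]1C>>CC(C)(C)O/[C:5](=[CH:8]/C)[CH:2]=[C:3]=O`

`C[C@@H:8]1[C:3](=O)[CH:2]=[C:5]1c1c(F)c(F)c(F)c(F)c1F>>C/[CH:8]=[C:5](/c1c(F)c(F)c(F)c(F)c1F)[CH:2]=[C:3]=O`

Taken from left to right as drawn, the one reaction is an electrocyclic ring opening of a cyclobutenone to a vinylketene and so is the other.

The single change between the two structures is the group on C5: the tert-butoxy member carries a tert-butoxy group there, bound through its oxygen, and the pentafluorophenyl member carries a pentafluorophenyl ring, bound through a ring carbon. The left-hand side of each reaction is one molecule, a four-membered carbocycle with a ketone carbonyl and a methyl substituent. In that ring, C3 bears the carbonyl oxygen, C8 bears the methyl group, and C2 and C5 are joined by a double bond. The right-hand side of each reaction is also one molecule, but its four former ring carbons now form an open chain. That chain runs from C8, still bearing the methyl group, through C5 and C2 to C3, which ends in the oxygen. The bond changes are common to both members. C3-C8 breaks. C5-C8 rises to a double bond. C2-C3 rises to a double bond, and C3 then carries two double bonds, one to C2 and one to oxygen. C2-C5 drops to a single bond. On each side of each reaction, the changed group stands on C5, an atom whose bonds change. C2 and C8 are the neighbours of C5 on both sides, and C3 is further off.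

Reaction energies are ranked with their signs, the more negative being the lower, and not ranked at 1.0 kcal/mol or less apart; the same structures, optimised at B3LYP-D3(BJ)/def2-SVP, are used for both kinds of energy, and the harmonic frequencies come from that level; either member's reaction energy is a difference between the reactant and the product, each at its lowest located minimum: right-hand side less left-hand side; only the kind of energy changes; level and medium stay B3LYP-D3(BJ)/def2-SVP and the gas phase; the conditions behind a free energy are an ideal gas at 1 atm for each molecule, and 298.15 K. For the reaction energy in electronic energy the calculation returns 6.8 kcal/mol for the tert-butoxy member and 0.5 kcal/mol for the pentafluorophenyl member: a difference of 6.3 kcal/mol, and the pentafluorophenyl member lies lower. The tert-butoxy member has a reaction energy of 4.2 kcal/mol in free energy, the pentafluorophenyl member one of -2.5 kcal/mol; the pentafluorophenyl member's reaction energy is the lower of the two, by 6.7 kcal/mol. The difference, the pentafluorophenyl member's reaction energy less the tert-butoxy member's, is itself a reaction energy: that of a formal exchange, the pentafluorophenyl member's reaction run forwards and the tert-butoxy member's run backwards. The tert-butoxy member's reaction energy shifts by -2.6 kcal/mol between electronic energy and free energy; the pentafluorophenyl member's shifts by -3.0 kcal/mol; the difference was -6.3 kcal/mol and becomes -6.7 kcal/mol: a change of 0.4 kcal/mol. The count for this class covers 275 pairs built from 256 reactions: this change of the kind of energy shifts a reaction energy by 2.0 kcal/mol and the difference within a pair by 0.5 kcal/mol, median sizes; in eight pairs out of ten the difference changes by at most 1.0 kcal/mol; a lower member can be named in electronic energy in 198 pairs: in free energy the same member is lower in 188, the other in none, and the call is too close in 10; this pair is part of that count. On a further pair from this class, take the difference in free energy to be its value in electronic energy: within 1.0 kcal/mol of that value eight times out of ten; the ranking is kept in 188 of 198 ranked pairs; one reaction energy alone shifts by 2.0 kcal/mol in the median, at least double the 0.5 kcal/mol of a difference; the accuracy of the harmonic treatment is not what these counts test. In this pair the difference changes by 0.4 kcal/mol, within the rule's 1.0 kcal/mol; in electronic energy as in free energy, the lower reaction energy belongs to the pentafluorophenyl member.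

How often such an estimate holds was counted on some computed cases of the class; for further cases it may hold less often.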